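We start with what is drawn on the board. The ring is `N#C[c:6]1[cH:5][cH:1]o[cH:2]1`, a furan with the cyano group on C6. C6 is bonded to C2 and to C5, C5 is bonded to C1, and C1 and C2 each stand next to the ring oxygen. The partner is `NC(=O)[CH:7]=[CH2:8]`: the amide group sits on C7, and C8 is a bare methylene end.

Two new carbon-carbon bonds have to close between the ring ends C1 and C2 and the two alkene carbons, and we can pair them in two ways. In the meta pairing, C1-C8 and C2-C7 form, as in `N#C[c:6]1[cH:5][cH:1]o[cH:2]1.NC(=O)[CH:7]=[CH2:8]>>N#C[C:6]1=[CH:5][C@@H:1]2O[C@H:2]1[C@H:7](C(N)=O)[CH2:8]2`. In the para pairing, C1-C7 and C2-C8 form, as in `N#C[c:6]1[cH:5][cH:1]o[cH:2]1.NC(=O)[CH:7]=[CH2:8]>>N#C[C:6]1=[CH:5][C@H:1]2O[C@@H:2]1[CH2:8][C@H:7]2C(N)=O`. Each pairing can go endo or exo, and that gives us four named paths: endo meta, exo para, endo para and exo meta. In all four the reacting atoms form a ring of six atoms at the transition state, and the amide carbonyl there is s-cis to the alkene bond C7-C8. Around the ring, C5-C6 rises to a double bond. C1-C5 drops to a single bond, C6-C2 drops to a single bond, and the alkene bond drops to a single bond.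

What can we say before any calculation? From the structures alone, the forecaster reasoned that the para pairing would pair the orbital coefficients best. The forecaster expected that the meta paths would carry a penalty from the amide on C7 next to C2, one atom from the cyano-bearing C6. The forecaster thought that the endo approach would gain some stabilisation from the amide carbonyl. The forecaster expected that endo would lie below exo within each pairing, and that this gap would be smaller than the one between the pairings.

What follows is electronic energy at ωB97M-V/def2-TZVP on geometries from B3LYP-D3(BJ)/def2-SVP in the gas phase wherever nothing else is named, with each barrier counted from the separated molecules. For the four barriers, the blind forecast that the barriers would rise in the order the endo para path, the exo para path, the endo meta path and the exo meta path stays open: the calculation does not settle it: in rising order of the barrier in electronic energy above the separated molecules at ωB97M-V/def2-TZVP//B3LYP-D3(BJ)/def2-SVP in the gas phase: the endo meta path, 18.6 kcal/mol, and the endo para path, 18.6 kcal/mol, and the exo meta path, 19.3 kcal/mol, and the exo para path, 19.5 kcal/mol, about the same.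

Now the two endo paths. The barrier in electronic energy above the separated molecules at ωB97M-V/def2-TZVP//B3LYP-D3(BJ)/def2-SVP in the gas phase of the endo para path and that of the endo meta path lie 0.0 kcal/mol apart, which counts as about the same. The endo meta path and the endo para path lie too close to name a winner. Setting the exo meta path beside them, the barrier in electronic energy above the separated molecules at ωB97M-V/def2-TZVP//B3LYP-D3(BJ)/def2-SVP in the gas phase of the endo meta path and that of the exo meta path lie 0.7 kcal/mol apart, which counts as about the same. With the exo para path in view, the barrier in electronic energy above the separated molecules at ωB97M-V/def2-TZVP//B3LYP-D3(BJ)/def2-SVP in the gas phase of the exo para path and that of the endo meta path lie 0.9 kcal/mol apart, which counts as about the same. Across the series the calculation comes to a range of 0.9 kcal/mol between the lowest and the highest value of the barrier in electronic energy above the separated molecules at ωB97M-V/def2-TZVP//B3LYP-D3(BJ)/def2-SVP in the gas phase in the series.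

Let us walk to each saddle point in turn. The bond orders are of Wiberg's kind, in the IAO basis, at B3LYP-D3(BJ)/def2-SVP. We begin with lengths of 2.00 Å for C1-C8 and 2.25 Å for C2-C7 at the transition state of the endo meta path. Here C1-C8 has made 52% of its change in bond order, and C2-C7 has made 39% of its change in bond order.

The next stop brings lengths of 2.37 Å for C1-C7 and 1.93 Å for C2-C8 at the transition state of the exo para path. Here C1-C7 has made 32% of its change in bond order, and C2-C8 has made 56% of its change in bond order. C2-C8 is further along than C1-C7 at the transition state of the exo para path.

Now the other para saddle point: C1-C7 at the transition state of the endo para path, 2.39 Å, is longer than C2-C8, 1.92 Å. In the optimised structure C1-C7 has made 31% of its change in bond order at the transition state of the endo para path, and C2-C8 has made 57% of its change in bond order. At the transition state of the endo para path, C1-C7 is less advanced than C2-C8.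

The remaining saddle point has its own pair of distances: C2-C7 at the transition state of the exo meta path, 2.18 Å, is longer than C1-C8, 2.05 Å. Here C1-C8 has made 50% of its change in bond order at the transition state of the exo meta path, and C2-C7 has made 42% of its change in bond order. The transition state is central in all four paths.

Now the products. We write down a reaction energy of -15.1 kcal/mol in electronic energy between the separate, relaxed molecules of the two sides at ωB97M-V/def2-TZVP//B3LYP-D3(BJ)/def2-SVP in the gas phase on the endo meta path. Next comes a reaction energy of -16.3 kcal/mol in electronic energy between the separate, relaxed molecules of the two sides at ωB97M-V/def2-TZVP//B3LYP-D3(BJ)/def2-SVP in the gas phase on the exo para path. Then we have a reaction energy of -15.4 kcal/mol in electronic energy between the separate, relaxed molecules of the two sides at ωB97M-V/def2-TZVP//B3LYP-D3(BJ)/def2-SVP in the gas phase on the endo para path. The board also takes a reaction energy of -16.0 kcal/mol in electronic energy between the separate, relaxed molecules of the two sides at ωB97M-V/def2-TZVP//B3LYP-D3(BJ)/def2-SVP in the gas phase on the exo meta path.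

Finally, we put up the barriers from the geometry optimisations themselves. We begin with a barrier on the endo meta path of 14.8 kcal/mol in electronic energy above the separated molecules at B3LYP-D3(BJ)/def2-SVP in the gas phase. Next comes a barrier on the exo para path of 15.3 kcal/mol in electronic energy above the separated molecules at B3LYP-D3(BJ)/def2-SVP in the gas phase. Then we have a barrier on the endo para path of 14.2 kcal/mol in electronic energy above the separated molecules at B3LYP-D3(BJ)/def2-SVP in the gas phase. The board also takes a barrier on the exo meta path of 16.2 kcal/mol in electronic energy above the separated molecules at B3LYP-D3(BJ)/def2-SVP in the gas phase.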